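`CC[N+:7](=[CH2:5])[O-:8].Fc1cc(F)cc([C:1]#[N:9])c1`

An ethyl group sits on N7 of the nitrone, the atom between the reacting carbon C5 and the reacting oxygen O8, and a phenyl ring carrying two fluorine atoms sits on C1 of the cyano group, as drawn in `CC[N+:7](=[CH2:5])[O-:8].Fc1cc(F)cc([C:1]#[N:9])c1>>CC[N:7]1[CH2:5][N:9]=[C:1](c2cc(F)cc(F)c2)[O:8]1`. The step drawn here, read from left to right, is a 1,3-dipolar cycloaddition of a nitrone to a cyano group. The left side holds two molecules. The nitrone `[CH2:5]=[N+:7]([O-:8])CC` carries a formal positive charge on N7 and a formal negative charge on O8. The second molecule, `[N:9]#[C:1]c1cc(F)cc(F)c1`, has the cyano group with its atoms C1 and N9 on the ring, and each fluorine atom stands meta to that group. Of the two carbons that take up a new bond, C5 is a methylene end bearing only hydrogens; O8 and N9 bear no further group. The right side holds one molecule, `CC[N:7]1[CH2:5][N:9]=[C:1](c2cc(F)cc(F)c2)[O:8]1`, with no formal charges as drawn. C5-N9 forms, and O8-C1 forms, so the two ends of the nitrone are joined to the two atoms of the cyano group and a ring of five atoms closes. No bond breaks as drawn. C5-N7 drops to a single bond. N9-C1, a triple bond on the left, is a double bond in the ring on the right. The ethyl group on N7 and the aryl ring on C1 now stand as substituents of that ring, on its nitrogen and on its carbon of the double bond. In this class two molecules become one; both reaction energies are differences between the separate, relaxed molecules of the two sides, product side less reactant side; everything here is at B3LYP-D3(BJ)/def2-SVP in the gas phase, the geometries and harmonic frequencies too; the free energies refer to 298.15 K and to ideal gases at 1 atm each; by the entropy term is meant minus the temperature times the step's change of entropy: plus where entropy falls, minus where it rises. This step's reaction energy: -29.7 kcal/mol in electronic energy, -13.0 kcal/mol in free energy; the correction is +16.7 kcal/mol. One molecule is left where two moved and turned freely, their lost motion now vibration: the entropy term alone comes to +14.0 kcal/mol; beside the entropy term stands +2.7 kcal/mol of zero-point energy and thermal enthalpy. Across all classes, over 30,148 computed steps in which two molecules become one (none larger than 28 non-hydrogen atoms), the corrections centre on a median of +18.1 kcal/mol, with four in five between +16.0 kcal/mol and +19.8 kcal/mol; for a step whose class is not counted, that gives the rule by the count of molecules: electronic reaction energy plus 18.1 kcal/mol, margin 2.1 kcal/mol. The margin is too narrow for some kinds of joining, though, whose correction is only about 15 kcal/mol. In this class by itself 69 steps are counted: a median correction of +16.5 kcal/mol, with four in five from +15.8 kcal/mol to +17.2 kcal/mol; the step told here stands inside that range. The class's own rule puts the reaction energy in free energy of a further step of the class at its electronic reaction energy plus 16.5 kcal/mol, margin 0.7 kcal/mol (how far that range reaches from its median: at least four in five of the counted steps stay within that margin); a margin here is on the correction alone, not on the reaction energy's own accuracy. On this step, by the count of molecules alone, -29.7 kcal/mol plus 18.1 kcal/mol gives -11.6 kcal/mol, which lies 1.4 kcal/mol from the computed -13.0 kcal/mol: inside the count's margin of 2.1 kcal/mol. Worked with the class's median, -29.7 kcal/mol plus 16.5 kcal/mol comes to -13.2 kcal/mol, which lies 0.2 kcal/mol from the computed -13.0 kcal/mol, inside the class's margin of 0.7 kcal/mol; the nearer estimate is the class's.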